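`CN(C)[C:7](=[S:4])[O:3][CH2:9]/[CH:1]=[CH:5]/c1ccncc1`

S4-C5 has to form and O3-C9 has to break, and I write the whole change down before I reason about it: `CN(C)[C:7](=[S:4])[O:3][CH2:9]/[CH:1]=[CH:5]/c1ccncc1>>CN(C)[C:7]([S:4][C@H:5](c1ccncc1)[CH:1]=[CH2:9])=[O:3]`.

I read the left side. C7 carries the dimethylamino group, a double bond to S4 and a single bond to O3. O3 is bonded to the methylene carbon C9. C9 is bonded to C1, C1 is double-bonded to C5, and C5 carries the pyridine ring. I read the right side. S4 is now bonded to C5, and C5 also carries the ring and C1. C7-O3 rises to a double bond. S4-C7 drops to a single bond. C9-C1 rises to a double bond. C1-C5 drops to a single bond. The step drawn here, read from left to right, is a [3,3] rearrangement of an O-allylic thiono compound to the S-allylic thiolo compound, drawn as one step.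

I now place the saddle point. There the reacting atoms S4, C7, O3, C9, C1 and C5 form a ring of six atoms, a chair. That saddle point and the minima on both sides were optimised at B3LYP-D3(BJ)/def2-SVP. Every other level is a single point on those geometries. Two questions stay open for me. How high is the barrier at each level? How far does that number differ from one level to the next?

Energies are given in electronic energy at B3LYP-D3(BJ)/def2-SVP in the gas phase and a barrier is counted from the reactant at its lowest located minimum, unless something else is named. My starting point is a 27.2 kcal/mol barrier at B3LYP-D3(BJ)/def2-SVP in the gas phase, in electronic energy, above the reactant at its lowest located minimum. I change the basis set next and keep the geometries, and I get a 25.5 kcal/mol barrier at B3LYP-D3(BJ)/def2-TZVP//B3LYP-D3(BJ)/def2-SVP in the gas phase, in electronic energy, above the reactant at its lowest located minimum. Then I turn to a second functional with its own basis set, which brings a 36.1 kcal/mol barrier at M06-2X/6-31G(d)//B3LYP-D3(BJ)/def2-SVP in the gas phase, in electronic energy, above the reactant at its lowest located minimum. I finish the list with a third functional, and there I find a 33.4 kcal/mol barrier at ωB97M-V/def2-TZVP//B3LYP-D3(BJ)/def2-SVP in the gas phase, in electronic energy, above the reactant at its lowest located minimum.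

Now I go to the far end of the path, the product. I begin with a reaction energy of -7.1 kcal/mol at B3LYP-D3(BJ)/def2-SVP in the gas phase, in electronic energy, between the reactant and the product, each at its lowest located minimum. The basis set change gives a reaction energy of -9.4 kcal/mol at B3LYP-D3(BJ)/def2-TZVP//B3LYP-D3(BJ)/def2-SVP in the gas phase, in electronic energy, between the reactant and the product, each at its lowest located minimum. The second functional gives a reaction energy of -4.3 kcal/mol at M06-2X/6-31G(d)//B3LYP-D3(BJ)/def2-SVP in the gas phase, in electronic energy, between the reactant and the product, each at its lowest located minimum. The third gives a reaction energy of -9.4 kcal/mol at ωB97M-V/def2-TZVP//B3LYP-D3(BJ)/def2-SVP in the gas phase, in electronic energy, between the reactant and the product, each at its lowest located minimum.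

I go back to the barrier and take the shifts, keeping the same order of levels. I begin with the basis set change: set against B3LYP-D3(BJ)/def2-SVP, B3LYP-D3(BJ)/def2-TZVP//B3LYP-D3(BJ)/def2-SVP lowers the barrier, counted from the reactant at its lowest located minimum, by 1.7 kcal/mol; both barriers are in electronic energy in the gas phase. I move on to the second functional: set against B3LYP-D3(BJ)/def2-SVP, M06-2X/6-31G(d)//B3LYP-D3(BJ)/def2-SVP raises the barrier, counted from the reactant at its lowest located minimum, by 8.9 kcal/mol; both barriers are in electronic energy in the gas phase. I close with the third: set against B3LYP-D3(BJ)/def2-SVP, ωB97M-V/def2-TZVP//B3LYP-D3(BJ)/def2-SVP raises the barrier, counted from the reactant at its lowest located minimum, by 6.2 kcal/mol; both barriers are in electronic energy in the gas phase.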